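`C[C:8]#[C:1]C.c1coc([S:3][OH:6])c1>>C/[CH:8]=[C:1](\C)[S@@:3](c1ccco1)=[O:6]`

`C[C:8]#[C:1]C.Fc1c(F)c(F)c([S:3][OH:6])c(F)c1F>>C/[CH:8]=[C:1](\C)[S@:3](c1c(F)c(F)c(F)c(F)c1F)=[O:6]`

Each of the two reactions drawn here, read from left to right, is a syn addition of a sulfenic acid to an alkyne over five centres, giving the vinyl sulfoxide.

The single change between the two structures is the group on S3: a furan ring joined through the carbon next to its ring oxygen in the 2-furyl member, and a benzene ring carrying five fluorines in the pentafluorophenyl member. The rest of the drawing is the same for both. One partner is an alkyne, a chain whose two middle carbons, C1 and C8, are joined by a triple bond and each carry a methyl group. The other partner is a sulfenic acid: S3 holds the ring on one side and O6 on the other, and O6 holds H6. In both members, two bonds form and one breaks. H6 leaves O6, which breaks O6-H6, and lands on C8, where C8-H6 forms. S3 bonds to C1, and C1-S3 forms. The triple bond C8-C1 becomes a double bond, and S3 and O6 are drawn with a double bond between them in the products. The changed group sits directly on S3, an atom that gains a bond. None of its own ring atoms is a reacting atom, and the ring keeps all its bonds. The products are vinyl sulfoxides: C1 carries a methyl group and S3, C8 carries a methyl group and the former H6, and S3 keeps its ring and O6.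

No lower barrier is named where the two lie within 1.0 kcal/mol; the two barriers have the same kind of zero: the separated molecules; the level and the medium stay the same throughout: B3LYP-D3(BJ)/def2-SVP, in the gas phase; the geometries come from B3LYP-D3(BJ)/def2-SVP for both kinds of energy, the harmonic frequencies from the same level; 298.15 K and 1 atm, ideal gas, are the conditions of the free energies; from two separated molecules a barrier in free energy also counts the free motion that is lost when the two move as one at the saddle point, which the electronic energy leaves out.

For the 2-furyl member the barrier in electronic energy is 13.8 kcal/mol, for the pentafluorophenyl member it is 12.9 kcal/mol, a gap of 0.9 kcal/mol: too close to call.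

In free energy, the 2-furyl member has a barrier of 24.3 kcal/mol and the pentafluorophenyl member one of 23.2 kcal/mol: the pentafluorophenyl member has the lower barrier, by 1.1 kcal/mol.

The change from electronic energy to free energy moves the 2-furyl member's barrier by +10.5 kcal/mol and the pentafluorophenyl member's by +10.3 kcal/mol; the gap between the two, counted as the pentafluorophenyl member's barrier less the 2-furyl member's, changes from -0.9 kcal/mol to -1.1 kcal/mol, by 0.2 kcal/mol.

For the 212 pairs counted in this class, which 169 reactions make up, by size, the median move is 10.8 kcal/mol for a barrier and 0.3 kcal/mol for a gap, and eight gaps of ten move by 0.7 kcal/mol or less; where the gap is called in electronic energy, in 99 pairs, the order holds in free energy in 86, turns in none and is too close to call in 13; the count takes in this pair too.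

Turning to a further pair of the class, the gap in electronic energy stands for the gap in free energy, give or take 0.7 kcal/mol in eight cases of ten; a barrier by itself moves by 10.8 kcal/mol in the median, at least twice as far as a gap (0.3 kcal/mol); these numbers are on the change of the kind of energy alone, not on how true the harmonic treatment is.

Here the gap moves by 0.2 kcal/mol, which is within the allowance of 0.7 kcal/mol; and an order that cannot be called in electronic energy is called in free energy: the lower barrier is the pentafluorophenyl member's.

How often such an estimate holds was counted on some computed cases of the class; for further cases it may hold less often.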